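`C/[N:1]=[N+:7](\C)[N-:3]C(=O)C(F)(F)F.COC(=O)O[CH:2]=[CH2:5]>>COC(=O)O[C@@H:2]1[N:1](C)[N:7](C)[N:3](C(=O)C(F)(F)F)[CH2:5]1`

`C/[N:1]=[N+:7](\C)[N-:3]C(=O)C(F)(F)F.C1CC1[CH:2]=[CH2:5]>>C[N:1]1[N:7](C)[N:3](C(=O)C(F)(F)F)[CH2:5][C@H:2]1C1CC1`

Taken from left to right as drawn, each of the two reactions is a 1,3-dipolar cycloaddition of an azimine to an alkene.

Same in both, so noted once: the left-hand side of each reaction holds the azimine `C/[N:1]=[N+:7](\C)[N-:3]C(=O)C(F)(F)F`, a chain of three nitrogens. N1 carries a methyl group, the central N7 carries a methyl group and the formal plus charge, and N3 carries the trifluoroacetyl group and the formal minus charge. Beside it stands an alkene whose double bond joins C2 to C5, with C5 a methylene end. For the methoxycarbonyloxy member that alkene is `COC(=O)O[CH:2]=[CH2:5]`; for the cyclopropyl member it is `C1CC1[CH:2]=[CH2:5]`.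

The right-hand side of each reaction is a single molecule: `COC(=O)O[C@@H:2]1[N:1](C)[N:7](C)[N:3](C(=O)C(F)(F)F)[CH2:5]1` for the methoxycarbonyloxy member, `C[N:1]1[N:7](C)[N:3](C(=O)C(F)(F)F)[CH2:5][C@H:2]1C1CC1` for the cyclopropyl member. Each is built on a five-membered ring of N1, N7, N3, C5 and C2. Two bonds are new: N1-C2 forms and N3-C5 forms. N1-N7 drops to a single bond, and C2-C5 drops to a single bond. Both formal charges are gone.

The one group that changes from member to member sits directly on C2, on both sides of the reaction: the methoxycarbonyloxy group through its oxygen, the cyclopropyl group through one of its ring carbons. C2 is itself an atom whose bonds change. On the left it is an alkene carbon; on the right it is a ring atom bonded to N1 and C5.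

Which member has the lower, that is the more negative, reaction energy is said only for differences above 1.0 kcal/mol; what is compared throughout is the electronic reaction energy in the gas phase; either member's reaction energy is a difference between the separate, relaxed molecules of the two sides: right-hand side less left-hand side; the four numbers rest on the structures optimised at B3LYP-D3(BJ)/def2-SVP.

At B3LYP-D3(BJ)/def2-SVP the methoxycarbonyloxy member shows a reaction energy of -52.9 kcal/mol, the cyclopropyl member one of -42.8 kcal/mol: the methoxycarbonyloxy member is lower in reaction energy by 10.1 kcal/mol.

At ωB97M-V/def2-TZVP the reaction energy of the methoxycarbonyloxy member is -53.5 kcal/mol and that of the cyclopropyl member -44.4 kcal/mol: a difference of 9.1 kcal/mol, and the methoxycarbonyloxy member lies lower.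

The cyclopropyl member's reaction energy less the methoxycarbonyloxy member's equals the energy of an exchange on paper, in which the cyclopropyl member's reaction runs forwards and the methoxycarbonyloxy member's backwards.

Putting ωB97M-V/def2-TZVP in place of B3LYP-D3(BJ)/def2-SVP shifts the methoxycarbonyloxy member's reaction energy by -0.6 kcal/mol and the cyclopropyl member's by -1.6 kcal/mol; that takes the difference from +10.1 kcal/mol to +9.1 kcal/mol: a change of 1.0 kcal/mol.

In this class, where 300 pairs of 222 reactions are counted, the median sizes are 1.4 kcal/mol for the shift of a reaction energy and 0.8 kcal/mol for the change of a difference; in eight pairs out of ten the change stays at 1.4 kcal/mol or less; of 235 pairs with a lower member at B3LYP-D3(BJ)/def2-SVP, that member is still the lower at ωB97M-V/def2-TZVP in 214, the other one in none, and the call is too close in 21; this pair was itself counted for the class.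

In the case of one more pair from this class, take the difference as it stands at B3LYP-D3(BJ)/def2-SVP and use that value at ωB97M-V/def2-TZVP: eight pairs out of ten stay within 1.4 kcal/mol; of the 235 ranked pairs the ranking survives in 214; one reaction energy alone shifts by 1.4 kcal/mol in the median, more than the 0.8 kcal/mol of a difference but short of double; the accuracy of either level is not what these counts test.

This pair's own difference changes by 1.0 kcal/mol between the two settings, within the rule's 1.4 kcal/mol; the methoxycarbonyloxy member stays the lower member, at B3LYP-D3(BJ)/def2-SVP and at ωB97M-V/def2-TZVP.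

How often such an estimate holds was counted on some computed cases of the class; for further cases it may hold less often.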